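What has to be made and what has to be broken? In channel 2, written `C[C:7]#[N:8].C[CH2:6][CH2:2][OH:9]>>[O:9]=[CH2:2].C/[C:7](=[N:8]/[H])[CH2:6]C`, C6-C7 forms and H9-N8 forms, while C2-C6 breaks and O9-H9 breaks. In the drawn structures C2-O9 rises to a double bond and C7-N8 drops to a double bond. The products are `C=O` and the imine `[H]/N=C(/C)CC`. The reacting atoms form a ring of six atoms at the transition state.

Channel 1, written `[CH3:11][C:7]#[N:8].C[CH2:6][CH2:2][OH:9]>>[O:9]=[CH2:2].C[CH3:6].[NH:8]=[C:7]=[CH2:11]`, has the same two reactants, `[CH3:11][C:7]#[N:8]` and `C[CH2:6][CH2:2][OH:9]`. Here C6-H11 forms and H9-N8 forms; C11-H11 breaks, O9-H9 breaks and C2-C6 breaks. C6 receives a hydrogen of the methyl group where in channel 2 it receives the nitrile carbon. Three molecules result: `C=O`, `CC` and `C=C=N`. The ring of reacting atoms at the transition state has eight members.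

Both channels share three events: the hydroxyl hydrogen H9 is handed to N8, C2-C6 is lost, and formaldehyde is released. What is open? How far has each bond changed at each saddle point? How high is each barrier? Which geometric feature goes with the barrier?

Before any word on progress, the meaning of the terms must be fixed: the charges are IAO charges and the bond orders are of Wiberg's kind, in the IAO basis, at B3LYP-D3(BJ)/def2-SVP on the data set's geometries.

What does the saddle point of channel 2 look like? The optimised structure has lengths of 2.22 Å for C6-C7 and 1.17 Å for H9-N8 and 2.17 Å for C2-C6 and 1.31 Å for O9-H9 at the transition state of channel 2. How does the new carbon-carbon bond compare with the others? On the hydrogen's new bond, at the transition state of channel 2, H9-N8 is further along than C6-C7. On the breaking carbon-carbon bond, at the transition state of channel 2, C2-C6 is further along than C6-C7. Likewise, O9-H9 is further along than C6-C7 at the transition state of channel 2.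

And the saddle point of channel 1? The calculation finds lengths of 1.27 Å for C6-H11 and 1.59 Å for H9-N8 and 1.68 Å for C11-H11 and 1.05 Å for O9-H9 and 2.23 Å for C2-C6 at the transition state of channel 1. What of the hydroxyl hydrogen here? On the two hydrogens' new bonds, at the transition state of channel 1, H9-N8 is less advanced than C6-H11. For the breaking bonds, at the transition state of channel 1, C2-C6 is further along than O9-H9, and C11-H11 is further along than O9-H9 at the transition state of channel 1.

Where does each saddle point stand between its two sides? In the computed description, the transition state is central in both channels.

Now energies are needed, and a sceptic asks what kind they are: energies are given in electronic energy at B3LYP-D3/TZVP in the gas phase, unless something else is named, and a barrier is counted from the separate reactants, each as the data set optimised it on its own. The energies are the RGD1 data set's own, at B3LYP-D3/TZVP; the set assigned each saddle point to its reaction with a trained classifier and reports no path followed from any of them at a DFT level; bond orders and charges are ours, at B3LYP-D3(BJ)/def2-SVP on the data set's geometries.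

How high are the two barriers? Computed from the common reactants, going from channel 1 to channel 2 lowers the barrier in electronic energy at B3LYP-D3/TZVP in the gas phase (above the separate reactants, each as the data set optimised it on its own) by 9.1 kcal/mol, from 84.6 kcal/mol to 75.5 kcal/mol. No winner is named among these channels: the data set holds further channels from this reactant that are not told here.

What do the product sides say? For the two sets of products, the reaction energy in electronic energy at B3LYP-D3/TZVP in the gas phase (between the molecules of the two sides, each as the data set optimised it on its own) on channel 1, 39.2 kcal/mol, is higher than that on channel 2, 12.0 kcal/mol.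

What sets the two saddle points apart in the part they share, the handing over of H9? On the oxygen side, O9-H9 at the transition state of channel 1, 1.05 Å, is shorter than that bond at the transition state of channel 2, 1.31 Å. On the nitrogen side, H9-N8 at the transition state of channel 1, 1.59 Å, is longer than that bond at the transition state of channel 2, 1.17 Å.

Does the H9-N8 distance at the transition state go along with the barrier here?

In this pair the lower barrier in electronic energy at B3LYP-D3/TZVP in the gas phase goes with the shorter H9-N8 distance at the transition state.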